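How high is the barrier of the step `C[C@@H:2]1[C:3](Cl)=[CH:9][CH2:5][S:7]1(=O)=O>>C/[CH:2]=[C:3](\Cl)[CH:9]=[CH2:5].O=[S:7]=O`, and which quantity does the word barrier name when one saddle point carries several numbers?

The reactant is a five-membered ring of four carbon atoms and one sulfur atom. C2 carries a methyl group and stands between C3 and S7. C3 carries the chlorine atom and a double bond to C9. C5 is a methylene group between C9 and S7, and S7 carries two oxygen atoms. On the way to the products, C2-S7 and C5-S7 break, and sulfur dioxide `O=S=O` leaves. C2-C3 rises to a double bond, C9-C5 rises to a double bond, and C3-C9 drops to a single bond, which gives the diene `C=C/C(Cl)=C/C`. As drawn, from left to right, this step is a cheletropic loss of sulfur dioxide from a 3-sulfolene to a diene.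

Three things are open. How high does the saddle point stand above the reactant? How does that height move from one kind of energy to the next? And how does it move between levels on the same geometries?

Energies are given in electronic energy at ωB97M-V/def2-TZVP//B3LYP-D3(BJ)/def2-SVP in the gas phase, unless something else is named, and a barrier is counted from the reactant at its lowest located minimum. In the calculation the step has a barrier of 32.7 kcal/mol in electronic energy above the reactant at its lowest located minimum at ωB97M-V/def2-TZVP//B3LYP-D3(BJ)/def2-SVP in the gas phase. That bare electronic energy is the first rung. Counting the zero-point energy, the step has a barrier of 30.6 kcal/mol in electronic energy with zero-point energy above the reactant at its lowest located minimum at ωB97M-V/def2-TZVP//B3LYP-D3(BJ)/def2-SVP in the gas phase. Passing to enthalpy, the calculation arrives at a barrier of 31.0 kcal/mol in enthalpy above the reactant at its lowest located minimum at ωB97M-V/def2-TZVP//B3LYP-D3(BJ)/def2-SVP in the gas phase. Free energy comes next, and the step has a barrier of 30.0 kcal/mol in free energy (harmonic, 1 atm) above the reactant at its lowest located minimum at ωB97M-V/def2-TZVP//B3LYP-D3(BJ)/def2-SVP in the gas phase.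

What changes with the treatment of the soft vibrations? The treatment of low modes after Grimme gives each vibration an entropy between that of a harmonic oscillator and that of a free rotor, closer to the rotor the softer the vibration, and it leaves zero-point energy and enthalpy harmonic. That treatment yields a barrier of 30.0 kcal/mol in free energy (low modes after Grimme, 1 atm) above the reactant at its lowest located minimum at ωB97M-V/def2-TZVP//B3LYP-D3(BJ)/def2-SVP in the gas phase. The last item in this series is the standard state, and the harmonic treatment gives a barrier of 30.0 kcal/mol in free energy (harmonic, 1 M) above the reactant at its lowest located minimum at ωB97M-V/def2-TZVP//B3LYP-D3(BJ)/def2-SVP in the gas phase. With the low modes after Grimme, the step has a barrier of 30.0 kcal/mol in free energy (low modes after Grimme, 1 M) above the reactant at its lowest located minimum at ωB97M-V/def2-TZVP//B3LYP-D3(BJ)/def2-SVP in the gas phase. The level of the geometries has its own figures for this passage: going from electronic energy to free energy (harmonic, 1 atm) at B3LYP-D3(BJ)/def2-SVP in the gas phase lowers the barrier, counted from the reactant at its lowest located minimum, by 2.7 kcal/mol, and going from electronic energy to free energy (low modes after Grimme, 1 atm) at B3LYP-D3(BJ)/def2-SVP in the gas phase lowers the barrier, counted from the reactant at its lowest located minimum, by 2.8 kcal/mol.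

What happens to the electronic barrier when the functional and basis set change and the structures stay? On the geometries optimised at B3LYP-D3(BJ)/def2-SVP, the saddle point's and those of the minima on both sides, the barrier in electronic energy above the reactant at its lowest located minimum in the gas phase comes to 19.2 kcal/mol at B3LYP-D3(BJ)/def2-SVP, 27.4 kcal/mol at M06-2X/6-311+G(d,p), 26.3 kcal/mol at PBE0-D3(BJ)/def2-SVP, 32.5 kcal/mol at ωB97X-D/def2-TZVP and 32.7 kcal/mol at ωB97M-V/def2-TZVP. How far does each stand from the level of the geometries? Set against B3LYP-D3(BJ)/def2-SVP, M06-2X/6-311+G(d,p)//B3LYP-D3(BJ)/def2-SVP raises the barrier, counted from the reactant at its lowest located minimum, by 8.2 kcal/mol, both in electronic energy in the gas phase. Likewise, set against B3LYP-D3(BJ)/def2-SVP, PBE0-D3(BJ)/def2-SVP//B3LYP-D3(BJ)/def2-SVP raises the barrier, counted from the reactant at its lowest located minimum, by 7.1 kcal/mol, both in electronic energy in the gas phase. And set against B3LYP-D3(BJ)/def2-SVP, ωB97X-D/def2-TZVP//B3LYP-D3(BJ)/def2-SVP raises the barrier, counted from the reactant at its lowest located minimum, by 13.3 kcal/mol, both in electronic energy in the gas phase.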